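`C[N+:1](=[CH2:3])[N-:6]C(=O)C(F)(F)F.CO/[CH:2]=[CH:4]/C`

The bonds to be made, C3-C2 and N6-C4, can be read off the drawn reaction: `C[N+:1](=[CH2:3])[N-:6]C(=O)C(F)(F)F.CO/[CH:2]=[CH:4]/C>>CO[C@H:2]1[CH2:3][N:1](C)[N:6](C(=O)C(F)(F)F)[C@@H:4]1C`. As drawn, from left to right, this step is a 1,3-dipolar cycloaddition of an azomethine imine to an alkene.

On the left stands the dipole, `[CH2:3]=[N+:1](C)[N-:6]C(=O)C(F)(F)F`. Its methylene end, C3, with two hydrogens, is double-bonded to N1, which carries a methyl group and the formal positive charge. The neighbour of N1 is N6, which carries the formal negative charge and a trifluoroacetyl group. The other molecule is the alkene `C/[CH:4]=[CH:2]/OC`, with its double bond between C2 and C4 drawn trans. C2 has one hydrogen and a methoxy group; C4 has one hydrogen and a methyl group.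

The new bond C3-C2 joins the methylene end of the dipole to the carbon with the methoxy group. The new bond N6-C4 joins the acylated nitrogen to the carbon with the methyl group. No bond disappears from the drawing outright: C3-N1 drops to a single bond, and C2-C4 drops to a single bond.

On the right stands one molecule, `CO[C@H:2]1[CH2:3][N:1](C)[N:6](C(=O)C(F)(F)F)[C@@H:4]1C`, a saturated five-membered ring made up of N1, C3, C2, C4 and N6. Neither nitrogen carries a formal charge on this side, and N6 is now the nitrogen of an amide. C2 and C4 are drawn as stereocentres.

Electronic energies in the gas phase are used throughout; the geometries come from B3LYP-D3(BJ)/def2-SVP and stay the same at both levels; reaction energies are differences between the separate, relaxed molecules of the two sides. This step's reaction energy is -41.8 kcal/mol at B3LYP-D3(BJ)/def2-SVP and -43.9 kcal/mol at ωB97M-V/def2-TZVP: the reaction energy shifts by -2.1 kcal/mol. For this class (238 counted steps), the shift has its median at -1.9 kcal/mol; -2.9 kcal/mol to -0.7 kcal/mol holds eight of ten; among those counted, this step lies inside that span. As to a further step of the class, the estimate of the reaction energy at ωB97M-V/def2-TZVP is the value at B3LYP-D3(BJ)/def2-SVP less 1.9 kcal/mol, usually to within 1.2 kcal/mol, that span's farthest reach from its median; the margin tells how well the one level can stand in for the other in this class, not how accurate either is. For this step the rule yields -41.8 kcal/mol less 1.9 kcal/mol, that is -43.7 kcal/mol; at ωB97M-V/def2-TZVP the calculation gives -43.9 kcal/mol, 0.2 kcal/mol away, inside the margin.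

How often such an estimate holds was counted on some computed cases of the class; for further cases it may hold less often.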